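The forecaster could see the drawn reaction, `c1cc(N2CCC(CC2)n2c(NC(C)C)nc3c(c([c:3]([Cl:7])cc32)Cl)C(N(C)C)=O)ccc1C1(C#N)CCOCC1.C[S-:8]>>n1c(n(C2CCN(CC2)c2ccc(C3(C#N)CCOCC3)cc2)c2c[c:3](c(c(c12)C(N(C)C)=O)Cl)[S:8]C)NC(C)C.[Cl-:7]`, and the bonds that change. It could see no energy, no length and no picture of the saddle point.

As drawn, C3-S8 forms and C3-Cl7 breaks, and chloride leaves as the anion. C3 stands in the six-membered ring of the fused system. A second ring carbon bearing chlorine stands beside it, and the dimethylamide group sits on the carbon beyond that one. In kind, the step is an attack by an anion at an aromatic carbon that bears a halogen.

What barrier should such a step have? The forecaster reasoned that no strong acceptor would stand ortho or para to C3. It judged that the amide group could take up no negative charge from the attack. The bare thiolate should be a strong nucleophile in the gas phase, but it should spread its charge less well onto this ring than onto a strongly activated arene. The anion should also hold on to the amine hydrogen in the reactants, and that hold should add to the barrier. The forecaster concluded that a balance of these effects would fix the height.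

What should the changing bonds look like at the saddle point? The step was expected to be clearly exothermic, since chloride should hold its charge far better than the thiolate. That should favour a somewhat early transition state for bond breaking. The forecaster pictured C3-Cl7 as stretched there, and it expected C3-S8 to remain long beside its product value.

How high does the barrier lie? Geometries and energies were produced by a neural network potential, OrbMol v2. Energies are gas-phase electronic energy, counted from the complex of both partners. The calculation shows a 26.7 kcal/mol barrier. The blind forecast of 24.0 kcal/mol for the barrier lies 2.7 kcal/mol under the calculated value. The start is one located arrangement of the partners, in one conformer, which need not be the lowest.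

What separates the two sides of the step? The step has a reaction energy of -47.1 kcal/mol from one end of the path to the other, with the products still together as one complex.

How far have the two bonds changed at the transition state? GFN2-xTB supplied the Wiberg bond orders and the charges. The computed structure carries a C3-S8 bond order of 0.43 at the transition state beside a C3-Cl7 bond order of 0.89.

Which lengths belong to the new bond? The optimised structures have C3-S8 at 1.77 Å at the path's end and C3-S8 at 2.29 Å in the transition structure. The forecast of 2.23 Å for C3-S8 is 0.06 Å shorter than the calculated value.

And the bond to chlorine? Here the calculation places C3-Cl7 at 1.73 Å at the reactant end and C3-Cl7 at 1.81 Å in the transition structure. The guess of 2.09 Å for C3-Cl7 is 0.28 Å longer than the calculated value. The potential was fitted to ωB97M-V/def2-TZVPD. The energy of the saddle point was lowered by three tenths of a kcal/mol, a shift fitted to DFT on related steps.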